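Student: This ring can open to either of two alkenes. How high is the barrier on each path, and what differs between them?

Tutor: Start with the drawing, before any energy comes in. The reactant is `O=C1C=C(Br)[C@@H]1F`, a four-membered ring holding a carbonyl group and one carbon-carbon double bond. Here it is again with its atoms labelled: `O=[C:8]1[CH:6]=[C:2](Br)[C@@H:3]1F`. Walk round the ring. C8 is the carbonyl carbon and bears the oxygen. Its neighbour C6 carries a hydrogen and is doubly bonded to C2, and C2 carries the bromine. C3 completes the circle: it is bonded to C2 and to C8, it carries the fluorine and a hydrogen, and it is drawn with a defined configuration. The ring carries no other groups. The fluorine therefore sits right next to the carbonyl carbon, and the bromine sits on the other neighbour of that same fluorine-bearing carbon.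

Now open the ring, bond by bond. C8-C3 breaks. C8-C6 rises to a double bond, C2-C3 rises to a double bond, and C6-C2 drops to a single bond. C8 then stands doubly bonded to both its oxygen and C6, and the molecule is an open chain, with the bromine and the fluorine on the new alkene.

Both paths share this list of bonds, and they share the reactant. The fork lies in the geometry of the new alkene, and each path goes by that name. On the E-alkene path the reaction is `O=[C:8]1[CH:6]=[C:2](Br)[C@@H:3]1F>>O=[C:8]=[CH:6]/[C:2](Br)=[CH:3]\F`, which ends in `O=C=C/C(Br)=C\F`. On the Z-alkene path it is `O=[C:8]1[CH:6]=[C:2](Br)[C@@H:3]1F>>O=[C:8]=[CH:6]/[C:2](Br)=[CH:3]/F`, which ends in `O=C=C/C(Br)=C/F`.

That leaves four open questions. How high is the barrier on each path? Where along the path does each transition state stand? What charge do the two ends of the breaking bond carry there? And how do the two products compare in energy?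

Take the barriers now. Energies are given in electronic energy at ωB97M-V/def2-TZVP//B3LYP-D3(BJ)/def2-SVP in the gas phase, unless something else is named, and a barrier is counted from the reactant at its lowest located minimum. Each path passes through one transition state on its way from the shared reactant. In the calculation, going from the Z-alkene path to the E-alkene path raises the barrier in electronic energy above the reactant at its lowest located minimum at ωB97M-V/def2-TZVP//B3LYP-D3(BJ)/def2-SVP in the gas phase by 10.4 kcal/mol, from 24.6 kcal/mol to 35.0 kcal/mol. Of the two routes, the Z-alkene path is favoured over the E-alkene path, of the paths computed.

Next, look inside the transition states. A word on the terms we need here: the charges are IAO charges and the bond orders are of Wiberg's kind, in the IAO basis, at B3LYP-D3(BJ)/def2-SVP. As for their position along the paths, the transition state is central in both paths. At the fluorine-bearing end of the breaking bond, the charge on C3 at the Z-alkene transition state, 0.07 e, and that at the E-alkene transition state, 0.06 e, are about the same. The carbonyl end of that bond carries a charge too, and the optimised structures show C8 with a charge of 0.39 e at the Z-alkene transition state and C8 with a charge of 0.41 e at the E-alkene transition state.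

Then come the two open chains themselves. Comparing them, the reaction energy in electronic energy between the separate, relaxed molecules of the two sides at ωB97M-V/def2-TZVP//B3LYP-D3(BJ)/def2-SVP in the gas phase on the Z-alkene path, -0.8 kcal/mol, is higher than that on the E-alkene path, -2.2 kcal/mol.

For a reader who wants the method behind the geometries as well, the barrier in electronic energy above the reactant at its lowest located minimum at B3LYP-D3(BJ)/def2-SVP in the gas phase on the Z-alkene path, 20.4 kcal/mol, is lower than that on the E-alkene path, 30.6 kcal/mol.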